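What barrier and what transition state belong to the step `CC(=O)OC[Si:1](C)(C)[N:2](C)[C:4](C)=[O:6]>>CC(=O)OC[Si:1](C)(C)[O:6]/[C:4](C)=[N:2]/C`?

On seeing the structures the forecaster pictured silicon passing from N2 to O6 through a ring of Si1, N2, C4 and O6. Silicon should become five-coordinate for a moment as O6 attacks and Si1-N2 stretches. The forecaster reasoned that silicon tolerates such an arrangement, so the concerted route would stay open with neither bond lost before the other forms. The forecaster judged the methyl groups and the ester arm on silicon to be spectators that would leave the character of the step unchanged. Making and breaking at silicon were expected to run in good synchrony, and the forecaster concluded that the transition state would lie roughly midway. Both Si1-N2 and Si1-O6 should be stretched to the lengths of apical bonds in a trigonal bipyramid. The forecaster reasoned that tension in the ring and partial loss of the delocalisation of the nitrogen lone pair into the carbonyl would set the barrier.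

The step drawn here, read from left to right, is a 1,3-shift of a silyl group from nitrogen to oxygen.

Read from the drawing, Si1 in the reactant carries two methyl groups, the methylene arm with the ester group, and N2. N2 also bears a methyl group and is joined to C4, and C4 bears a methyl group and a double bond to O6. Going across the arrow, Si1-O6 forms and Si1-N2 breaks, while N2-C4 rises to a double bond and C4-O6 drops to a single bond.

The step passes through a transition state with a single imaginary frequency of 72i cm-1. On the nitrogen side the path begins with an Si1-N2 distance of 1.80 Å at the reactant end of the path and passes through an Si1-N2 distance of 1.99 Å at the transition state. The forecast of 2.05 Å for Si1-N2 is 0.06 Å longer than the calculated value and counts as a hit. On the oxygen side the path ends with an Si1-O6 distance of 1.71 Å at the product end of the path and its transition state has an Si1-O6 distance of 1.98 Å at the transition state. The forecast of 1.95 Å for Si1-O6 is 0.03 Å shorter than the calculated value and counts as a hit.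

The bond orders are of Wiberg's kind, in the IAO basis and the charges are IAO charges, at B3LYP-D3(BJ)/def2-SVP. How far have the bonds come? The two bonds at silicon carry a bond order of 0.39 for Si1-O6 at the transition state and a bond order of 0.49 for Si1-N2. The two bonds to C4 carry a bond order of 1.50 for N2-C4 and a bond order of 1.34 for C4-O6. Si1-O6 has covered 52% of the way to its product bond order, and Si1-N2 has covered 38% of the way to its product bond order. On average the two forming and breaking bonds stand at 45% of their change in bond order, and the same structure has a synchronicity of 0.85 at the transition state. The blind forecast that the transition state would be central holds: this is a central transition state.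

The atoms that trade silicon show their charges next: the path begins with N2 with a charge of -0.43 e at the reactant end of the path and reaches N2 with a charge of -0.36 e at the transition state. For the carbonyl oxygen, the path begins with O6 with a charge of -0.50 e at the reactant end of the path and reaches O6 with a charge of -0.53 e at the transition state.

How high is the climb? For that answer, barriers are counted from the minimum at the reactant end of the path; unless something else is named they are given in electronic energy, in the gas phase, at ωB97M-V/def2-TZVP//B3LYP-D3(BJ)/def2-SVP. The calculation closes the step with a reaction energy in electronic energy between the minima at the two ends of the path at ωB97M-V/def2-TZVP//B3LYP-D3(BJ)/def2-SVP in the gas phase that comes to 1.3 kcal/mol. Does a surrounding medium move the climb? Going from the gas phase to the SMD (solvation model based on density) continuum model of acetonitrile at B3LYP-D3(BJ)/def2-SVP, in electronic energy, moves the barrier, counted from the reactant at its lowest located minimum, by 0.6 kcal/mol, which counts as about the same. Next, going from the gas phase to the SMD (solvation model based on density) continuum model of toluene at B3LYP-D3(BJ)/def2-SVP, in electronic energy, moves the barrier, counted from the reactant at its lowest located minimum, by 0.1 kcal/mol, which counts as about the same. As for the height itself, keeping the structures of the saddle point and of the minima on both sides as B3LYP-D3(BJ)/def2-SVP gave them, the barrier in electronic energy above the minimum at the reactant end of the path in the gas phase is 11.5 kcal/mol at B3LYP-D3(BJ)/def2-SVP, 11.6 kcal/mol at B3LYP-D3(BJ)/def2-TZVP, 9.5 kcal/mol at PBE0-D3(BJ)/def2-SVP, 11.5 kcal/mol at ωB97X-D/def2-SVP and 9.3 kcal/mol at ωB97M-V/def2-TZVP. The blind forecast of 22.0 kcal/mol for the barrier in electronic energy above the minimum at the reactant end of the path at ωB97M-V/def2-TZVP//B3LYP-D3(BJ)/def2-SVP in the gas phase lies 12.7 kcal/mol over the calculated value.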